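The forecaster thought first of a four-centre closure between the imine and the carboxyl group of `C[C:9](C)=[N:7]C[C:4](=[O:3])O`. The drawn structures show what has to happen. C4-N7 forms and C9-O3 forms, so a ring of four atoms closes through C9, O3, C4 and N7. C4 and N7 are already joined through the methylene group, so a ring of three atoms closes in the same step. The product `C[C:9]1(C)[O:3][C:4]2(O)C[N:7]12` carries the hydroxyl group on C4 and two methyl groups on C9.

How high should the climb be? The forecaster reasoned that two small fused rings would make the product costly. It reasoned that both pi bonds would be given up for plain sigma bonds. The forecaster judged the nitrogen a fair nucleophile toward the carboxyl carbon, and it thought the carbonyl oxygen a poor one toward the imine carbon with its two methyl groups. The forecaster held that a four-centre geometry would add to the cost. A very large barrier was expected.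

Where should the transition state lie? The forecaster argued that a transition state before so costly a product should look like that product. It expected both new bonds to be far along and called the transition state late.

Which of the two new bonds should be the shorter there? The forecaster pictured the nitrogen opening the attack on the carboxyl carbon, and it expected the oxygen to hang back at the methyl-bearing carbon. The forecaster guessed that C4-N7 would be the shorter contact and C9-O3 the longer one.

Now the geometry of the saddle point. The calculation gives C4-N7 at 1.99 Å and C9-O3 at 1.59 Å at the transition state, and the motion across it has a single imaginary frequency of 443i cm-1. For reference, the finished ring shows a C4-N7 distance of 1.49 Å at the product end of the path and a C9-O3 distance of 1.47 Å.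

How far has each bond come? A convention is needed here: bond orders are Wiberg bond orders in the IAO basis and charges are IAO charges, at B3LYP-D3(BJ)/def2-SVP. By that measure, the bond order of C4-N7 at the transition state, 0.38, is smaller than that of C9-O3, 0.68. The calculation also finds that on average the two forming bonds stand at 60% of their change in bond order at the transition state.

Then the energy. Here too a convention comes in: what follows is electronic energy at M06-2X/def2-TZVP on geometries from B3LYP-D3(BJ)/def2-SVP in the gas phase wherever nothing else is named, with each barrier counted from the minimum at the reactant end of the path. The calculation gives a barrier of 62.0 kcal/mol in electronic energy above the minimum at the reactant end of the path at M06-2X/def2-TZVP//B3LYP-D3(BJ)/def2-SVP in the gas phase.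

The guesses can now be taken one at a time. On the height of the climb, the blind forecast of 52.0 kcal/mol for the barrier in electronic energy above the minimum at the reactant end of the path at M06-2X/def2-TZVP//B3LYP-D3(BJ)/def2-SVP in the gas phase came out 10.0 kcal/mol too low. On the place of the saddle point along the path, the blind forecast that the transition state would be late does not hold: the transition state is central. On the nitrogen contact, the blind forecast of 1.75 Å for C4-N7 at the transition state came out 0.24 Å too short. On the oxygen contact, the forecast of 1.90 Å for C9-O3 came out 0.31 Å too long.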